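Which molecules stand on each side of the step `COC(=O)[C:6]1=[C:8]([Si](C)(C)C)[CH2:5][C:1](=[O:2])[CH2:4]1>>COC(=O)[C:6]([C:8]([Si](C)(C)C)=[CH2:5])=[CH2:4].[C-:1]#[O+:2]`, which bonds between its labelled atoms change, and what does the calculation give for it?

The step drawn here, read from left to right, is a cheletropic loss of carbon monoxide from a cyclic ketone to a diene.

A methyl ester group sits on C6 and a trimethylsilyl group sits on C8, and these two carbons are the ends of the ring double bond. C1 carries O2 as a ketone carbonyl and has the methylene carbons C4 and C5 as its ring neighbours, with C4 bonded to C6 and C5 bonded to C8. The reactant is a five-membered ring of carbon atoms with one ketone group and one double bond. The product side holds two separate molecules. One is the open-chain diene, a chain of four carbons with a methylene end at each terminus, the ester group on one inner carbon and the trimethylsilyl group on the other. The other is carbon monoxide, drawn with a triple bond, a formal minus charge on carbon and a formal plus charge on oxygen. Two bonds break: C5-C1 and C4-C1. C5-C8 rises to a double bond, and C6-C4 rises to a double bond. C8-C6 drops to a single bond, the central bond of the diene. C1-O2, drawn double in the ketone, is drawn triple in carbon monoxide.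

The energies are electronic, in the gas phase; by reaction energy is meant the difference between the separate, relaxed molecules of the two sides; the geometries come from B3LYP-D3(BJ)/def2-SVP and stay the same at both levels. For this step the calculation gives a reaction energy of 35.0 kcal/mol at B3LYP-D3(BJ)/def2-SVP and of 28.5 kcal/mol at B3LYP-D3(BJ)/def2-TZVP; that is a shift of -6.5 kcal/mol. In this class, with 454 steps counted, the shift has a median of -6.3 kcal/mol, eight of ten from -6.9 kcal/mol to -5.6 kcal/mol; this step is among those counted and lies inside that span. For a further step of this class, the estimate of the reaction energy at B3LYP-D3(BJ)/def2-TZVP is the value at B3LYP-D3(BJ)/def2-SVP less 6.3 kcal/mol, with a margin of 0.7 kcal/mol, as far as that span reaches from the median; what the margin covers is the shift's spread among the counted steps, not the error of either level. This step by the rule: 35.0 kcal/mol less 6.3 kcal/mol comes to 28.7 kcal/mol; at B3LYP-D3(BJ)/def2-TZVP the calculation gives 28.5 kcal/mol; the difference, 0.2 kcal/mol, is inside the margin.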